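What do the drawings settle before any calculation? In `[S-:2][N+:5]#[C:8]c1ccc(Cl)cc1`, C8 carries the chlorophenyl ring and is bonded to N5, which carries a formal positive charge, and N5 is bonded to S2, which carries a formal negative charge. In `C[C:1]#[C:4]Br`, the alkyne carbon C1 carries the methyl group and C4 carries the bromine. The ends of one molecule must meet the ends of the other, and there are two ways to pair them. On the path called bromo-bearing carbon at sulfur, `Clc1ccc([C:8]#[N+:5][S-:2])cc1.C[C:1]#[C:4]Br>>C[c:1]1[c:8](-c2ccc(Cl)cc2)[n:5][s:2][c:4]1Br`, C8-C1 and S2-C4 form, and the product is `Cc1c(-c2ccc(Cl)cc2)nsc1Br`, with the methyl group beside the aryl-bearing carbon. On the path called bromo-bearing carbon at carbon, `Clc1ccc([C:8]#[N+:5][S-:2])cc1.C[C:1]#[C:4]Br>>C[c:1]1[s:2][n:5][c:8](-c2ccc(Cl)cc2)[c:4]1Br`, C8-C4 and S2-C1 form, and the product is `Cc1snc(-c2ccc(Cl)cc2)c1Br`, with the bromine beside the aryl-bearing carbon. Each product is drawn with a five-membered ring in which sulfur and nitrogen are bonded to each other.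

What could be guessed from this alone? The forecaster reasoned that S2 would be the nucleophilic end of the dipole and that C8 would be the end accepting electrons. It reasoned that bromine would leave C4 the electron-poor alkyne carbon and C1 the richer one. The forecaster thought that the best orbital match would pair S2 with C4 and C8 with C1. The forecaster also expected that bromine and the aryl group would have to approach one another on the other path, and that this would count against it. The forecaster expected that the bromo-bearing carbon at sulfur path would have the lower barrier. It judged that the gap would be clear but not large.

What follows is electronic energy at ωB97M-V/def2-TZVP on geometries from B3LYP-D3(BJ)/def2-SVP in the gas phase wherever nothing else is named, with each barrier counted from the separated molecules. On the order of the two barriers, the blind forecast that the bromo-bearing carbon at sulfur path would have the lower barrier does not hold: the barrier in electronic energy above the separated molecules at ωB97M-V/def2-TZVP//B3LYP-D3(BJ)/def2-SVP in the gas phase on the bromo-bearing carbon at sulfur path, 14.5 kcal/mol, is higher than that on the bromo-bearing carbon at carbon path, 12.5 kcal/mol. The blind forecast of 2.5 kcal/mol for the gap by which the bromo-bearing carbon at sulfur path would lie below the other, both barriers taken in electronic energy above the separated molecules at ωB97M-V/def2-TZVP//B3LYP-D3(BJ)/def2-SVP in the gas phase, came out 4.5 kcal/mol too large.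

A sceptic wants that gap stated plainly, apart from any forecast. In the calculation, the bromo-bearing carbon at carbon path is favoured over the bromo-bearing carbon at sulfur path, of the paths computed, and the barrier in electronic energy above the separated molecules at ωB97M-V/def2-TZVP//B3LYP-D3(BJ)/def2-SVP in the gas phase of the bromo-bearing carbon at sulfur path lies 2.0 kcal/mol above that of the bromo-bearing carbon at carbon path.

A barrier is one number, and each transition state has a structure behind it. How far have the new bonds come at that point? The bond orders are of Wiberg's kind, in the IAO basis, at B3LYP-D3(BJ)/def2-SVP. Taking the bromo-bearing carbon at sulfur path, S2-C4 has covered 21% of the way to its product bond order at the transition state of the bromo-bearing carbon at sulfur path, while C8-C1 has covered 16% of the way to its product bond order. Is one of these bonds in front? S2-C4 and C8-C1 are about equally far along at the transition state of the bromo-bearing carbon at sulfur path. The same two questions go to the other path. S2-C1 has covered 19% of the way to its product bond order at the transition state of the bromo-bearing carbon at carbon path, while C8-C4 has covered 17% of the way to its product bond order. Once again the question of which bond is in front has to be put. At the transition state of the bromo-bearing carbon at carbon path, S2-C1 and C8-C4 are about equally far along.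

Where on the path do these structures stand? The transition state is early in both paths. Can overall progress separate them? The mean share of their change in bond order that the two forming bonds have made at the transition state of the bromo-bearing carbon at carbon path, 18%, and that at the transition state of the bromo-bearing carbon at sulfur path, 18%, are about the same. What of the balance between the two forming bonds? The synchronicity at the transition state of the bromo-bearing carbon at sulfur path, 0.87, is smaller than that at the transition state of the bromo-bearing carbon at carbon path, 0.94.

Two checks remain. Across the whole of each path, the reaction energy in electronic energy between the separate, relaxed molecules of the two sides at ωB97M-V/def2-TZVP//B3LYP-D3(BJ)/def2-SVP in the gas phase on the bromo-bearing carbon at sulfur path, -87.8 kcal/mol, is higher than that on the bromo-bearing carbon at carbon path, -89.6 kcal/mol. And the barriers from the method that supplied the geometries? The barrier in electronic energy above the separated molecules at B3LYP-D3(BJ)/def2-SVP in the gas phase on the bromo-bearing carbon at carbon path, 9.0 kcal/mol, is lower than that on the bromo-bearing carbon at sulfur path, 11.0 kcal/mol.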